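What does this step do to its two molecules, atom by atom and bond by bond? The step as drawn is `Fc1cccc([N:7]=[N+:8]=[N-:5])c1.C[C:1]([N+](=O)[O-])=[CH2:3]>>C[C@:1]1([N+](=O)[O-])[N:5]=[N:8][N:7](c2cccc(F)c2)[CH2:3]1`. The step drawn here, read from left to right, is a 1,3-dipolar cycloaddition of an azide to an alkene.

The azide `[N-:5]=[N+:8]=[N:7]c1cccc(F)c1` carries a phenyl ring on N7, with a fluorine meta to that nitrogen. Its chain of three nitrogens runs N7, N8, N5, with N5 at the open end; as drawn, N8 bears a formal positive charge and N5 a formal negative one. The alkene `[CH2:3]=[C:1](C)[N+](=O)[O-]` has its double bond between C1 and C3. C1 bears a methyl group and a nitro group, whereas C3 is a methylene end with two hydrogens. The product `C[C@@:1]1([N+](=O)[O-])[CH2:3][N:7](c2cccc(F)c2)[N:8]=[N:5]1` is a single molecule with a five-membered ring of three nitrogens and two carbons, namely C1, C3, N5, N7 and N8. Two bonds form: N7-C3 joins the nitrogen with the aryl group to the methylene end, and N5-C1 joins the open end of the azide chain to the carbon with the methyl and nitro groups. No bond breaks outright. C3-C1 drops to a single bond, and N7-N8 drops to a single bond. The formal charges on N8 and N5 are gone on the product side, where the one double bond of the ring joins these two atoms. C1, with four different groups, is a stereocentre in the product, and the drawing gives one configuration at it.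

Both reaction energies are taken between the separate, relaxed molecules of the two sides, the reactant side's energy being taken off the product side's; throughout this class two molecules become one; the geometries, the harmonic frequencies and the energies all come from one level, B3LYP-D3(BJ)/def2-SVP in the gas phase. The correction of this step is +3.8 kcal/mol: its reaction energy is -27.1 kcal/mol in electronic energy and -23.3 kcal/mol with zero-point energy. Zero-point energy is what vibrations hold even at absolute zero; where two molecules join, part of their translation and rotation turns into new vibrations, which add to the product side's zero-point energy. Whatever the class, over 22,029 computed steps in which two molecules become one, the largest with 28 non-hydrogen atoms, the correction has a median of +4.5 kcal/mol, and four in five lie between +3.4 kcal/mol and +5.6 kcal/mol; where no class is known, add 4.5 kcal/mol to the electronic reaction energy and keep a margin of 1.1 kcal/mol. That count is mostly of cycloadditions, though, and a whole class of any kind can lie outside its margin. +4.0 kcal/mol is the median correction of 636 counted steps of this one class; four in five of them lie from +3.6 kcal/mol to +4.5 kcal/mol; this step's own correction lies inside that range. Knowing the class sharpens the estimate: add 4.0 kcal/mol to the electronic reaction energy of a further step to reach the one with zero-point energy, margin 0.5 kcal/mol, that range's farthest reach from its median; what the margin covers is the correction's spread, not the error of a reaction energy. On this step the coarser rule gives -22.6 kcal/mol against -23.3 kcal/mol computed: 0.7 kcal/mol apart, inside the coarser rule's margin of 1.1 kcal/mol. The class's rule on this step: -27.1 kcal/mol plus 4.0 kcal/mol gives -23.1 kcal/mol, 0.2 kcal/mol from the computed -23.3 kcal/mol, inside the class's margin of 0.5 kcal/mol; here the class's rule comes nearer.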